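How far along its path does the saddle point of this step lie, how does that go with the reaction energy, and where does the step stand among the steps of its class? The ring of atoms in which the bonds change is read off the labels of the reaction `[N-:7]=[N+:6]=[O:4].N#CCOC(=O)[CH:9]=[CH2:2]>>N#CCOC(=O)[C@@H:9]1[N:7]=[N:6][O:4][CH2:2]1`: at the saddle point it holds five atoms, O4, N6, N7, C9 and C2. As drawn, from left to right, this step is a 1,3-dipolar cycloaddition of nitrous oxide to an alkene.

One partner is nitrous oxide, a chain of three atoms with no substituent. N7 is its end nitrogen and carries the formal negative charge, N6 is the middle nitrogen and carries the formal positive charge, and O4 is the oxygen at the other end, with no formal charge. As drawn, double bonds join N7 to N6 and N6 to O4.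

The other partner is cyanomethyl acrylate. Its alkene carbons are C2 and C9. C2 is a methylene end, with two hydrogens and no other group. C9 bears one hydrogen and the ester group, attached through the carbonyl carbon. The single-bonded oxygen of the ester carries a methylene, and that methylene carries the cyano group. The cyano group is no part of the reacting atoms.

Two bonds form. O4-C2 joins the oxygen end of nitrous oxide to the methylene end of the alkene. N7-C9 joins the nitrogen end to the carbon that bears the ester group. No bond is drawn as breaking. O4-N6 drops to a single bond, and C2-C9 drops to a single bond. N7 and N6 are joined by a double bond on both sides of the arrow as drawn.

The product holds a five-membered ring in the order C9, N7, N6, O4, C2, and it carries no formal charges. C9 is now a stereocentre, with the ester group and one hydrogen on it. C2 is a ring methylene between O4 and C9. The ring atoms O4, N6 and N7 carry no hydrogen and no substituent. The ester group and the cyano group pass into the product unchanged as drawn.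

A bond's progress is the share made of its change in Wiberg bond order from end to end of the path; the energies, electronic, in the gas phase, at B3LYP-D3(BJ)/def2-SVP, count from the complex of the two partners. The step has a barrier of 27.9 kcal/mol and a reaction energy of +2.5 kcal/mol. The saddle point in numbers: O4-C2 1.96 Å (bond order 0.42) and N7-C9 2.06 Å (bond order 0.41). The 71 steps of its class, computed alike, have a median of 42% for how far the two forming bonds have come at the saddle point, and eight of ten lie between 39% and 46%; here it is 44% on the mean: this step lies inside that span. These steps split at their median reaction energy, +0.9 kcal/mol: the half with the lower reaction energies has its saddle points at a median of 40%, the other half at 44%: in this class the bonds have come less far at the saddle points of the steps with the lower reaction energies; this step is of the half with the higher reaction energies. Beside two other classes computed alike, from the most downhill on, each with its median reaction energy and the median of how far the bonds have come at its saddle points: 1,461 steps of the kind a 1,3-dipolar cycloaddition of a nitrile oxide to an alkene: -34.6 kcal/mol, 26%; 251 steps of the kind a [2+2] cycloaddition of two ketenes to a 4-alkylidene beta-lactone (the diketene type): -30.8 kcal/mol, 33%; this step's own class, 71 steps: +0.9 kcal/mol, 42%. For steps of this kind ωB97M-V/def2-TZVP puts the reaction energy about 6 kcal/mol lower than B3LYP-D3(BJ)/def2-SVP does, which would make it about -4 kcal/mol for this step. Whether the step is uphill or downhill therefore depends on the level. At ωB97M-V/def2-TZVP the median reaction energy for this step's class would be about -5 kcal/mol in place of +0.9 kcal/mol, so over half of the steps counted for it are downhill, not uphill. At ωB97M-V/def2-TZVP the median reaction energy for the 1,3-dipolar cycloaddition of a nitrile oxide to an alkene would be about -45 kcal/mol in place of -34.6 kcal/mol.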